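Look at the groups on the reacting atoms in this reaction: `C[S@@:2](=[O:8])[S:1][CH2:9]c1ncco1>>C[S:2][OH:8].c1coc([CH:9]=[S:1])n1`. As drawn, from left to right, this step is a syn elimination of a thiosulfinate over five centres, giving a thiocarbonyl compound and a sulfenic acid. What does the reactant carry at its reacting atoms? S2 bears a methyl group and a double bond to O8, and it is drawn as a stereocentre. Its remaining bond runs to S1, a divalent sulfur that links S2 to C9. C9 is a methylene carbon: it holds two hydrogens, H9 among them, and it is attached to the oxazole ring at the ring carbon that stands between the ring's nitrogen and oxygen. Which bonds have to change? H9-C9 breaks, S1-S2 breaks and H9-O8 forms. C9-S1 rises to a double bond, and S2-O8 drops to a single bond. At the saddle point, H9, C9, S1, S2 and O8 form a ring of five atoms. And what stands on the product side? Two molecules: in one, C9 bears the oxazole ring and one hydrogen beside its sulfur; in the other, O8 bears the former H9 and S2 bears the methyl group. In this class one molecule passes through the saddle point; its barriers here are measured from the reactant at its lowest located minimum, at B3LYP-D3(BJ)/def2-SVP, on that level's own geometries and harmonic frequencies, the gas ideal at 1 atm, 298.15 K. To the electronic barrier are added the changes in zero-point energy and thermal enthalpy and the entropy term, which is minus the temperature times the change in entropy. This step's barrier is 17.5 kcal/mol in electronic energy and 13.4 kcal/mol in free energy: a correction of -4.1 kcal/mol. By itself the entropy term is -0.2 kcal/mol: on one molecule's way to the saddle point, translation and nearly all rotation stay as they were. The class is counted over 32 steps: their median correction is -3.3 kcal/mol, and four in five of them fall between -3.8 kcal/mol and -2.8 kcal/mol; the step told here lies under that range. With only the electronic barrier of a further step in hand: take off 3.3 kcal/mol, keep 0.5 kcal/mol as margin; at least four of five counted steps lay inside. Checked on this step itself: 14.2 kcal/mol from the rule, 13.4 kcal/mol from the calculation, a distance of 0.8 kcal/mol, outside the margin. The def2-SVP basis is too small for the bonds of oxidised sulfur. B3LYP-D3(BJ)/def2-SVP puts this step's electronic barrier too low: on the same geometries ωB97M-V/def2-TZVP gives 26.3 kcal/mol.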